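Reading `CC[S@+:1]([CH2:5][CH3:8])[CH-:4]c1ccccc1>>[CH2:8]=[CH2:5].CC[S:1][CH2:4]c1ccccc1` from left to right, H8-C4 has to form, H8-C8 and C5-S1 have to break, and C8-C5 rises to a double bond. S1 carries a positive formal charge and C4 a negative one. C4 also bears the phenyl ring, C5 and C8 belong to the ethyl group that leaves, and a second ethyl group stays on S1. H8 has to cross from C8 to C4, and the pair C5 and C8 departs as `C=C`, leaving `CCSCc1ccccc1`.

The step drawn here, read from left to right, is an alpha',beta elimination of a free sulfonium ylide over five centres, the ylide carbon taking the beta hydrogen, giving an alkene and a sulfide.

A sceptic will accept no barrier for this saddle point until a few things are known. Which energy is counted? From which starting point? With which method, and in which surroundings? The convention comes first: the level is ωB97M-V/def2-TZVP//B3LYP-D3(BJ)/def2-SVP in the gas phase and the energies are given in electronic energy, unless something else is named; a barrier is counted from the reactant at its lowest located minimum. On that footing, the step has a barrier in electronic energy above the reactant at its lowest located minimum at ωB97M-V/def2-TZVP//B3LYP-D3(BJ)/def2-SVP in the gas phase that comes to 22.7 kcal/mol.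

Does the path itself begin at that lowest minimum? Its reactant end is a starting point of its own, and counting from there yields a barrier in electronic energy above the minimum at the reactant end of the path at ωB97M-V/def2-TZVP//B3LYP-D3(BJ)/def2-SVP in the gas phase that comes to 21.6 kcal/mol.

Next, what happens to the number when the method changes and the structures stay the same? One set of structures, the saddle point and the minima on both sides as optimised at B3LYP-D3(BJ)/def2-SVP, gives a barrier in electronic energy above the reactant at its lowest located minimum in the gas phase of 13.1 kcal/mol at B3LYP-D3(BJ)/def2-SVP, 15.5 kcal/mol at PBE0-D3(BJ)/def2-SVP, 18.2 kcal/mol at ωB97X-D/6-311+G(d,p) and 22.7 kcal/mol at ωB97M-V/def2-TZVP.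

The size of each shift, taken from the method that produced the geometry, still has to be pinned down. Set against B3LYP-D3(BJ)/def2-SVP, PBE0-D3(BJ)/def2-SVP//B3LYP-D3(BJ)/def2-SVP raises the barrier, counted from the reactant at its lowest located minimum, by 2.4 kcal/mol, both in electronic energy in the gas phase. The next method goes through the same test: set against B3LYP-D3(BJ)/def2-SVP, ωB97X-D/6-311+G(d,p)//B3LYP-D3(BJ)/def2-SVP raises the barrier, counted from the reactant at its lowest located minimum, by 5.1 kcal/mol, both in electronic energy in the gas phase.

One assumption remains open, namely the empty surroundings. What does a continuum around the molecule do? The barrier, counted from the reactant at its lowest located minimum, rises by 1.4 kcal/mol on the way from the gas phase into a conductor-like polarizable continuum model of toluene, at B3LYP-D3(BJ)/def2-SVP, in electronic energy, and the barrier, counted from the reactant at its lowest located minimum, rises by 1.5 kcal/mol on the way from the gas phase into the SMD (solvation model based on density) continuum model of toluene, at B3LYP-D3(BJ)/def2-SVP, in electronic energy.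

What does the other solvent do to the same saddle point? The barrier, counted from the reactant at its lowest located minimum, rises by 2.7 kcal/mol on the way from the gas phase into a conductor-like polarizable continuum model of acetonitrile, at B3LYP-D3(BJ)/def2-SVP, in electronic energy, and the barrier, counted from the reactant at its lowest located minimum, rises by 3.2 kcal/mol on the way from the gas phase into the SMD (solvation model based on density) continuum model of acetonitrile, at B3LYP-D3(BJ)/def2-SVP, in electronic energy.

Where does the step lead? The path ends with a reaction energy in electronic energy between the minima at the two ends of the path at B3LYP-D3(BJ)/def2-SVP in the gas phase that comes to -24.3 kcal/mol. The step also shows a reaction energy in electronic energy between the minima at the two ends of the path at ωB97M-V/def2-TZVP//B3LYP-D3(BJ)/def2-SVP in the gas phase that comes to -23.2 kcal/mol.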